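Two propyl groups and a sulfur sit on the reacting silicon, and an ethyl group and a hydrogen sit on the reacting sulfur, in the step drawn as `CCC[Si-:1](CCC)[S@H+:9]CC>>CCC[SiH:1](CCC)[S:9]CC`.

The step drawn here, read from left to right, is a shift of a hydrogen from sulfur to silicon in the Lewis adduct of a silylene with a single thiol molecule, the second half of the insertion into the S-H bond, computed in the gas phase.

What is the molecule on the left? It is one molecule of net charge zero that carries two formal charges, minus on Si1 and plus on S9. Si1 has three bonds: one to each propyl group and a single bond to S9. S9 also has three bonds: to Si1, to the methylene end of the ethyl group, and to H9.

What is the molecule on the right? Every atom in it is formally neutral. Si1 has four bonds: one to each propyl group, one to S9 and one to the former H9. S9 has two bonds, one to Si1 and one to the methylene end of the ethyl group.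

Which bonds are drawn differently on the two sides? Si1-H9 forms and S9-H9 breaks. H9 passes from S9 to Si1, the atom bonded to S9.

Nothing was optimised in a solvent model: the gas-phase geometries are kept, and the energy in such a model is computed on them as they are; every barrier here is an electronic energy at B3LYP-D3(BJ)/def2-SVP; barriers are heights above the reactant at its lowest located minimum.

The barrier of this step is 11.8 kcal/mol in the gas phase, 13.5 kcal/mol in a conductor-like polarizable continuum model of toluene: a change of +1.7 kcal/mol.

Looking at all 141 counted steps of this class, the same change of medium shifts the barrier by +2.0 kcal/mol in the median, and by +1.5 kcal/mol to +2.4 kcal/mol in eight of ten; this step is one of the counted; it lies within that span.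

If a further step of this class is in question, the barrier in the gas phase plus 2.0 kcal/mol serves as the estimate of the one in the conductor-like model of toluene, the margin being 0.5 kcal/mol (so far does the span reach from its median); the margin tells how well the one medium's barrier can stand in for the other's, nothing on the continuum model's accuracy.

Worked through for this step, 11.8 kcal/mol plus 2.0 kcal/mol equals 13.8 kcal/mol, and the calculation in the conductor-like model of toluene has 13.5 kcal/mol, and that leaves 0.3 kcal/mol, inside the margin; without the 2.0 kcal/mol of the rule the gap is 1.7 kcal/mol.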